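`C=C/[CH:6]=[N+:8](/C)[O-:4].FC[C:2]#[CH:9]>>C=C[C@H:6]1[N:8](C)[O:4][C:2](CF)=[CH:9]1`

`C/[CH:6]=[N+:8](/C)[O-:4].FC[C:2]#[CH:9]>>C[C@@H:6]1[N:8](C)[O:4][C:2](CF)=[CH:9]1`

Taken from left to right as drawn, the one reaction is a 1,3-dipolar cycloaddition of a nitrone to an alkyne and so is the other.

The vinyl member and the methyl member share one alkyne on the left-hand side: a three-carbon chain with the triple bond C9-C2, a hydrogen on C9 and a fluoromethyl group on C2. Beside it in each member stands a nitrone, in which C6 is double-bonded to N8 and bears one hydrogen. N8 carries a methyl group and a formal positive charge, and O4, bonded to N8, carries a formal negative charge. The right-hand side of each member is one neutral molecule with a five-membered ring of C6, N8, O4, C2 and C9. Two bonds are new there: C6-C9 and O4-C2. No atom leaves, and no link between two atoms is lost. C6-N8 drops to a single bond, C9-C2 is a double bond on the right-hand side, and the formal charges on N8 and O4 are gone. One group differs between the members: the vinyl member has a vinyl group on C6, the methyl member a methyl group. On each side this group sits directly on an atom whose bonds change: on the left-hand side on the carbon end of C6-N8, on the right-hand side on the ring carbon bonded to C9 and N8.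

A reaction energy is, for both members, the difference between the separate, relaxed molecules of the two sides, left-hand side subtracted from right-hand side; the level B3LYP-D3(BJ)/def2-SVP and electronic energy are common to the four reaction energies; structures are not part of the comparison: reactants and products are the gas-phase ones in both media; a difference of 1.0 kcal/mol or less is too close to call; above that, the lower reaction energy is the more negative or less positive one.

Taken in the gas phase, the reaction energy is -44.9 kcal/mol in the vinyl member's case and -50.8 kcal/mol in the methyl member's; the difference comes to 5.9 kcal/mol, and the lower value belongs to the methyl member.

The vinyl member's reaction energy in a conductor-like polarizable continuum model of toluene amounts to -41.6 kcal/mol, the methyl member's to -47.5 kcal/mol; the methyl member's reaction energy is the lower of the two, by 5.9 kcal/mol.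

The methyl member's reaction energy less the vinyl member's equals the energy of an exchange on paper, in which the methyl member's reaction runs forwards and the vinyl member's backwards.

Between the gas phase and the conductor-like model of toluene the shifts in reaction energy are +3.3 kcal/mol for the vinyl member, +3.3 kcal/mol for the methyl member: the difference stays at -5.9 kcal/mol, the same to the tenth.

Within the class (301 counted pairs from 307 reactions), a pair's difference changes by a median of 0.2 kcal/mol, against 2.9 kcal/mol for a reaction energy alone, both as sizes; in eight pairs out of ten the change is 0.5 kcal/mol or less; 193 pairs can be ranked in the gas phase, and in the conductor-like model of toluene the ranking is unchanged in 183, reversed in none and lost, as too close, in 10; this pair was itself counted.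

Looking ahead to the next pair of this class, estimate the difference in the conductor-like model of toluene by the one in the gas phase; eight times out of ten the two lie within 0.5 kcal/mol; the ranking is kept in 183 of 193 ranked pairs; for a single reaction energy the median shift is 2.9 kcal/mol, two times the difference's 0.2 kcal/mol or more; the accuracy of the continuum model is not what these counts test.

In this pair the difference is the same to the tenth at both settings, within the rule's 0.5 kcal/mol; the ranking is the same both times: the methyl member lies lower in the gas phase and in the conductor-like model of toluene.

How often such an estimate holds was counted on some computed cases of the class; for further cases it may hold less often.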